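The difluoromethyl member: `C/[N:8]=[C:5](C(F)F)/[CH:4]=[C:9](/C)[O:7][C:6](C)=O>>C[N:8](/[C:5](C(F)F)=[CH:4]\[C:9](C)=[O:7])[C:6](C)=O`

The hydrogen member: `C/[N:8]=[CH:5]/[CH:4]=[C:9](/C)[O:7][C:6](C)=O>>C[N:8](/[CH:5]=[CH:4]\[C:9](C)=[O:7])[C:6](C)=O`

One class holds both reactions shown: taken from left to right as drawn, either one is a 1,5-shift of an acyl group from oxygen to nitrogen.

Same in the difluoromethyl member and the hydrogen member: a five-atom chain N8, C5, C4, C9, O7, with a methyl group on N8, a methyl group on C9, and an acetyl group whose carbonyl carbon is C6. Left-hand side of each reaction: one neutral molecule, N8 double-bonded to C5, C4 double-bonded to C9, and the acetyl group attached through C6 to O7, which makes O7 the ester oxygen of an enol acetate. Right-hand side of each: one molecule again, an isomer of the left-hand one. The acetyl group is on N8 there, and O7 is a ketone oxygen on C9.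

Bonds, for both reactions at once: N8-C6 is the new bond, and O7-C6 is lost. C5-C4 and C9-O7 are double on the right-hand side and single on the left-hand side; N8-C5 and C4-C9 are single on the right-hand side and double on the left-hand side.

The one changed group is on C5: a difluoromethyl group in the difluoromethyl member, a hydrogen atom in the hydrogen member. On both sides it is attached to C5, itself an atom of N8-C5 and C5-C4, and directly next to N8, the atom that carries the new bond.

Which member has the lower, that is the more negative, reaction energy is said only for differences above 1.0 kcal/mol; at neither level is a structure relaxed again: reactants and products stand as optimised at B3LYP-D3(BJ)/def2-SVP; the reaction energies compared are electronic ones, for the gas phase; a reaction energy is, for both members, the difference between the reactant and the product, each at its lowest located minimum, left-hand side subtracted from right-hand side.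

The reaction energies at B3LYP/def2-SVP are -11.8 kcal/mol (the difluoromethyl member) and -6.4 kcal/mol (the hydrogen member); the difluoromethyl member's reaction energy is the lower of the two, by 5.4 kcal/mol.

The difluoromethyl member's reaction energy at B3LYP-D3(BJ)/def2-SVP amounts to -12.7 kcal/mol, the hydrogen member's to -9.5 kcal/mol; the two differ by 3.2 kcal/mol, with the difluoromethyl member the lower.

The difference, the hydrogen member's reaction energy less the difluoromethyl member's, is itself a reaction energy: that of a formal exchange, the hydrogen member's reaction run forwards and the difluoromethyl member's run backwards.

From B3LYP/def2-SVP to B3LYP-D3(BJ)/def2-SVP, -0.9 kcal/mol is the shift of the difluoromethyl member's reaction energy and -3.1 kcal/mol that of the hydrogen member's; the difference reads +5.4 kcal/mol at B3LYP/def2-SVP and +3.2 kcal/mol at B3LYP-D3(BJ)/def2-SVP and so changes by 2.2 kcal/mol.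

For 171 counted pairs from 150 reactions of the class, 0.6 kcal/mol is the median size of a difference's change, 2.9 kcal/mol that of a reaction energy's shift; in eight pairs out of ten the change is 2.2 kcal/mol or less; a lower member is named at B3LYP/def2-SVP in 112 pairs; at B3LYP-D3(BJ)/def2-SVP that member stays lower in 101, gives way in none, and the call is too close in 11; this pair is one of the pairs counted for the class.

On a further pair from this class, take the difference as it stands at B3LYP/def2-SVP and use that value at B3LYP-D3(BJ)/def2-SVP: eight pairs out of ten stay within 2.2 kcal/mol; in 101 of the 112 ranked pairs the lower member stays the same; one reaction energy alone shifts by 2.9 kcal/mol in the median, at least double the 0.6 kcal/mol of a difference; what is measured is the change of level, not the error of either level.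

For this pair the rule is off by 2.2 kcal/mol, a miss within the 2.2 kcal/mol that covers eight pairs in ten; and the difluoromethyl member keeps the lower reaction energy from B3LYP/def2-SVP to B3LYP-D3(BJ)/def2-SVP.

How often such an estimate holds was counted on some computed cases of the class; for further cases it may hold less often.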